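Faced with `C/[N+:8]([CH2-:10])=[CH:6]/[C:9](C)=[O:5].C[C:1](CC#N)=[CH2:3]>>C[N:8]1[CH2:10][C@@:1](C)(CC#N)[CH2:3][C@@H:6]1[C:9](C)=[O:5]`, the forecaster thought that the acetyl group on C6 would make a sluggish dipole. As drawn, from left to right, this step is a 1,3-dipolar cycloaddition of an azomethine ylide to an alkene. Partner A is `[CH2-:10]/[N+:8](C)=[CH:6]\[C:9](C)=[O:5]`, which bears O5, C6, N8, C9 and C10, and partner B is `[CH2:3]=[C:1](C)CC#N`, which bears C1 and C3.

I fix the drawing before I go on. In partner A, N8 carries a methyl group and the positive charge. N8 is joined by a double bond to C6, and C6 bears the acetyl group. C10 is a bare methylene carbon on N8, and it carries the negative charge as drawn. In partner B, C1 and C3 share the double bond. C3 is the methylene end. C1 bears a methyl group and a cyanomethyl group. That settles the bookkeeping. Two bonds must form: C6-C3 and C10-C1. No bond is drawn as breaking. C3-C1 and C6-N8 each drop to a single bond. The product has a five-membered ring with the nitrogen in it. The acetyl group ends up on C6, and the methyl and cyanomethyl groups end up on C1.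

Now I follow the forecaster to the end of its reasoning. The forecaster reasoned that the acetyl group would lower the highest occupied orbital of the dipole. The forecaster thought that the alkene carried no activating group, and it concluded that neither orbital pairing would be strongly matched. The barrier should then be higher than for such an ylide meeting an electron-poor alkene. The forecaster reasoned that C1 would be hard to approach because it was fully substituted. The forecaster thought that C6 could reach the bare methylene C3 easily. It expected C6-C3 to be the shorter bond at the saddle point, and it expected C10-C1 to stay the longer one. The forecaster pictured C6-C3 as fairly formed, C10-C1 as still long and the ring as still short of its puckered product shape. The forecaster concluded that the transition state would sit in the middle of the path.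

I turn to the calculation now, one question at a time. How high is the climb? Unless something else is named, barriers are counted from the separated molecules and given in electronic energy, in the gas phase, at ωB97M-V/def2-TZVP//B3LYP-D3(BJ)/def2-SVP. The path runs in one stage. The saddle point has the exo shape, with the acetyl carbonyl group s-cis to the C6-N8 double bond. The barrier in electronic energy above the separated molecules in the gas phase, always with the saddle point and the minima on both sides as optimised at B3LYP-D3(BJ)/def2-SVP, comes to 5.5 kcal/mol at B3LYP-D3(BJ)/def2-TZVP, 3.5 kcal/mol at M06-2X/6-311+G(d,p), 7.1 kcal/mol at ωB97X-D/def2-TZVP and 5.5 kcal/mol at ωB97M-V/def2-TZVP. The blind forecast of 16.0 kcal/mol for the barrier in electronic energy above the separated molecules at ωB97M-V/def2-TZVP//B3LYP-D3(BJ)/def2-SVP in the gas phase came out 10.5 kcal/mol too high.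

Where does the path end? The two sides are separated by a -56.4 kcal/mol reaction energy in electronic energy between the separate, relaxed molecules of the two sides at ωB97M-V/def2-TZVP//B3LYP-D3(BJ)/def2-SVP in the gas phase.

What does each partner pay at the saddle point? Partner A needs 12.4 kcal/mol of electronic energy to distort partner A into its transition-state shape at B3LYP-D3(BJ)/def2-SVP in the gas phase. Partner B needs 12.0 kcal/mol of electronic energy to distort partner B into its transition-state shape at B3LYP-D3(BJ)/def2-SVP in the gas phase. Against those costs I set an electronic interaction energy of -23.6 kcal/mol between the two distorted partners at the transition state at B3LYP-D3(BJ)/def2-SVP in the gas phase.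

Next I look at the frontier orbitals. Partner A has the HOMO of partner A at -5.2 eV at B3LYP-D3(BJ)/def2-SVP and the LUMO of partner A at -1.3 eV at B3LYP-D3(BJ)/def2-SVP. Partner B has the HOMO of partner B at -7.4 eV at B3LYP-D3(BJ)/def2-SVP and the LUMO of partner B at -0.1 eV at B3LYP-D3(BJ)/def2-SVP. The gap from the HOMO of partner B to the LUMO of partner A at B3LYP-D3(BJ)/def2-SVP, 6.1 eV, is larger than the gap from the HOMO of partner A to the LUMO of partner B at B3LYP-D3(BJ)/def2-SVP, 5.1 eV.

Does charge move between the partners? By bond order is meant the Wiberg bond order in the IAO basis, by charge the IAO charge, at B3LYP-D3(BJ)/def2-SVP. Partner A has given up 0.09 e of charge at the transition state, and partner B has taken up 0.09 e of charge at the transition state. On C6 the path starts with a charge of -0.25 e on C6 at the reactant end of the path and arrives at a charge of -0.17 e on C6 at the transition state. On C10 it starts with a charge of -0.23 e on C10 at the reactant end of the path and arrives at a charge of -0.21 e on C10 at the transition state.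

Now the new bonds themselves. The optimised structure has a C6-C3 distance of 2.41 Å. The forecast of 2.20 Å for C6-C3 came out 0.21 Å too short. The other new bond shows a C10-C1 distance of 2.23 Å. The forecast of 2.55 Å for C10-C1 came out 0.32 Å too long. The ring closes with a C6-C3 distance of 1.55 Å at the product end of the path and a C10-C1 distance of 1.57 Å.

How far has the bonding come? The saddle point carries C6-C3 with a bond order of 0.28 at the transition state and C10-C1 with a bond order of 0.36. Inside the ring frame I read C3-C1 with a bond order of 1.52 and C10-N8 with a bond order of 1.34. The acetyl arm shows C6-C9 with a bond order of 1.13 and C9-O5 with a bond order of 1.70. C6-C3 has made 29% of its change in bond order. C10-C1 has made 38% of its change in bond order. The two forming bonds have made 34% of their change in bond order on average, with a synchronicity of 0.88 at the transition state.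

That leaves the place of the saddle point on the path. The blind forecast that the transition state would be central does not hold: this is an early transition state.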